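`CC[C:3](C)=[C:7]=O.FC(F)[CH:2]=[O:5]>>CC[C@@:3]1(C)[C:7](=O)[O:5][C@@H:2]1C(F)F`

`CC[C:3](C)=[C:7]=O.CCC[CH:2]=[O:5]>>CCC[C@H:2]1[C@:3](C)(CC)[C:7](=O)[O:5]1`

One class holds both reactions shown: taken from left to right as drawn, either one is a [2+2] cycloaddition of a ketene with a carbonyl compound to a beta-lactone.

Both reactions start from the same ketene, in which C3 carries a methyl and an ethyl group and is double-bonded to C7, and C7 in turn carries a doubly bonded oxygen. The second molecule on the left-hand side is an aldehyde, with C2 double-bonded to O5 and bearing one hydrogen. In the difluoromethyl member C2 also carries a difluoromethyl group; in the propyl member it carries a propyl group. The right-hand side of each reaction is a single molecule, a beta-lactone built on a four-membered ring. The ring runs through C3, C7, O5 and C2. Two new bonds close it: C3-C2 forms and C7-O5 forms. The two double bonds of the left-hand side between these atoms are gone: C3-C7 drops to a single bond, and C2-O5 drops to a single bond. The one group that is changed from member to member stands directly on C2, an atom whose bonds change, on both sides: on the left-hand side on the aldehyde carbon, on the right-hand side on the ring carbon bonded to O5 and C3.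

Lower means more negative or less positive, and a lower member is named only where the two differ by more than 1.0 kcal/mol; the reaction energies compared come from the single level B3LYP-D3(BJ)/def2-SVP, for the gas phase; structures are not part of the comparison: reactants and products are those of B3LYP-D3(BJ)/def2-SVP, and so are the harmonic frequencies; either member's reaction energy is a difference between the separate, relaxed molecules of the two sides: right-hand side less left-hand side; in the free energies the temperature is 298.15 K and each molecule is an ideal gas at 1 atm; a product that is one molecule has less free motion than the two reactants had, and only the free energy counts that loss of entropy. Taken in electronic energy, the reaction energy is -40.4 kcal/mol in the difluoromethyl member's case and -34.3 kcal/mol in the propyl member's; the difluoromethyl member's reaction energy is the lower of the two, by 6.1 kcal/mol. The reaction energies in free energy are -21.6 kcal/mol (the difluoromethyl member) and -15.6 kcal/mol (the propyl member); the difference comes to 6.0 kcal/mol, and the lower value belongs to the difluoromethyl member. The difference, the propyl member's reaction energy less the difluoromethyl member's, is what a formal exchange would cost or give: the propyl member's reaction forwards together with the difluoromethyl member's backwards. Between electronic energy and free energy the shifts in reaction energy are +18.8 kcal/mol for the difluoromethyl member, +18.7 kcal/mol for the propyl member; the difference reads +6.1 kcal/mol in electronic energy and +6.0 kcal/mol in free energy and so changes by 0.1 kcal/mol. From 357 reactions of this class 461 pairs were formed and counted: one reaction energy shifts by 18.1 kcal/mol and a pair's difference by 0.3 kcal/mol (median sizes); in eight pairs out of ten the difference changes by 0.7 kcal/mol at most; a lower member is named in electronic energy in 393 pairs; in free energy that member stays lower in 378, gives way in none, and the call is too close in 15; this pair was itself counted. For one more pair from the class, no correction is applied: the difference in electronic energy is taken over in free energy, and eight times out of ten that misses by 0.7 kcal/mol or less; of the 393 ranked pairs the ranking survives in 378; for a single reaction energy the median shift is 18.1 kcal/mol, two times the difference's 0.3 kcal/mol or more; whether the harmonic treatment is right in itself, these counts do not say. Carried over unchanged, this pair's difference would be off by 0.1 kcal/mol, within the 0.7 kcal/mol allowed; in electronic energy as in free energy, the lower reaction energy belongs to the difluoromethyl member.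

How often such an estimate holds was counted on some computed cases of the class; for further cases it may hold less often.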